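Which bonds have to be made and broken in `CC(C)(C)[C:2]([CH:8]=[CH2:3])=[CH2:1].N#C[C:7]#[C:9]C#N>>CC(C)(C)[C:2]1=[CH:8][CH2:3][C:7](C#N)=[C:9](C#N)[CH2:1]1`, and what barrier does the calculation give for this step?

Two bonds have to be made, C3-C7 and C1-C9, while C3-C8 and C2-C1 drop to single bonds, C7-C9 drops from a triple to a double bond, and C8-C2 rises to a double bond. As drawn, from left to right, this step is a Diels-Alder reaction with an alkyne as the dienophile.

Let us look at the two molecules in turn. The diene is `[CH2:3]=[CH:8][C:2](=[CH2:1])C(C)(C)C`, an open chain of four carbons in the order C1, C2, C8, C3, with the double bonds C2-C1 and C3-C8 joined through the single bond C8-C2. Its two ends, C1 and C3, are methylene carbons with two hydrogens each. C8 carries one hydrogen. C2 carries a tert-butyl group, a quaternary carbon with three methyl groups on it. That group stands on an inner carbon of the chain, so the two ends of the diene differ: C1 is the end attached to the substituted carbon, and C3 is the end attached to C8.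

The dienophile is `N#C[C:7]#[C:9]C#N`. Its triple bond joins C7 and C9, and each of these two carbons bears one cyano group and no hydrogen. In the reaction as labelled, C7 meets C3 and C9 meets C1. Every atom of both molecules stays bonded to the neighbours it had.

The product, `CC(C)(C)[C:2]1=[CH:8][CH2:3][C:7](C#N)=[C:9](C#N)[CH2:1]1`, holds a new six-membered ring, made of C1, C2, C8, C3, C7 and C9. C1 and C3 are ring methylene carbons, C2 bears the tert-butyl group, and C7 and C9 each bear a cyano group.

Electronic energies in the gas phase, barriers from the separated molecules; both levels on geometries from B3LYP-D3(BJ)/def2-SVP. From B3LYP-D3(BJ)/def2-SVP to B3LYP-D3(BJ)/def2-TZVP this step's barrier goes from 6.3 kcal/mol to 8.0 kcal/mol: by +1.7 kcal/mol. In its class, 78 steps computed alike, the same change comes to +2.5 kcal/mol in the median and to between +1.6 kcal/mol and +3.1 kcal/mol in eight of ten: this step lies inside that span. What to allow for on a next step of this class computed alike: 0.9 kcal/mol around the barrier at B3LYP-D3(BJ)/def2-SVP with the class's median added, as in eight of ten or more of these steps. Held against this step: the sum, 8.8 kcal/mol, lies 0.8 kcal/mol from the barrier at B3LYP-D3(BJ)/def2-TZVP, 8.0 kcal/mol: inside the allowance.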